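What the forecaster could see: the drawn structures, the bonds marked as changing, the method and the medium. What it could not see: any number of the calculation. The step as drawn: `c1cc(c([C@]([NH2+:1]CCC)(OCC(F)(F)F)[O-:9])c(F)c1)CCCn1cnc2c1NC=NC[C@@H]2O.c1ccc[c:6]([nH:7]1)=[O:4]>>n1(c2NC=NC[C@@H](c2nc1)O)CCCc1c(c(ccc1)F)[C@]([NH:1]CCC)(OCC(F)(F)F)[OH:9].c1[c:6]([OH:4])[n:7]ccc1`.

The drawing shows a proton relay by way of 2-pyridone which converts a zwitterionic tetrahedral adduct into the neutral form.

Reading the left side. In the substrate one tetrahedral carbon bears O9 with a formal minus charge, N1 with a formal plus charge, the trifluoroethoxy oxygen and a fluorinated aryl ring. N1 carries H1 and a propyl group. A three-carbon chain on the aryl ring ends at a fused ring system with a hydroxyl group, and no listed bond lies there. The pyridone is a six-membered ring with H7 on N7 and O4 double-bonded to C6. Two bonds form, O9-H7 and H1-O4, and two break, N1-H1 and N7-H7. O4-C6 becomes a single bond. In the products N1 is a neutral amine, O9 is a hydroxyl oxygen, and O4 bears the former H1 on a ring where N7 has no hydrogen.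

The forecaster reasoned that in the gas phase a zwitterion with an alkoxide next to an ammonium centre should be very unstable. It reasoned that O9 should be by far the strongest base present, even with the trifluoroethoxy group and the fluoroaryl ring taming it slightly. The forecaster judged the pyridone nitrogen-hydrogen bond to be quite acidic. It expected that bond to be stretched in the reactant by a strong contact with O9. The forecaster concluded that the barrier should be very low. It argued that little more than the shift of a light atom should be needed. The forecaster pictured H7 moving first under the pull of the alkoxide. O4 should then pull H1 off N1. At the saddle point N7-H7 should be clearly stretched, and N1-H1 should be only mildly lengthened.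

Behind both energies and geometries stands a neural network potential named OrbMol v2. The zero is the reactant-side minimum, with gas-phase free energy (1 atm, 298 K, low modes treated after Grimme); in that minimum the molecules lie together as a single complex.

Now the height. This step has a barrier that comes to 1.9 kcal/mol. The blind guess of 2.0 kcal/mol for the barrier lay 0.1 kcal/mol too high. The start is one located arrangement of the partners, in one conformer, which need not be the lowest.

On to the saddle point, beginning with the two bonds that form. O9-H7 in the transition state, 1.17 Å, is shorter than H1-O4, 1.41 Å. The products have an O9-H7 separation of 1.00 Å at the path's product end and H1-O4 measuring 1.00 Å at the end of the path.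

GFN2-xTB gave the Wiberg bond orders. The two forming bonds at the transition state carry a bond order of 0.50 for O9-H7 at the transition state and a bond order of 0.24 for H1-O4. The two breaking bonds carry a bond order of 0.64 for N1-H1 and a bond order of 0.37 for N7-H7. The carbon-oxygen bond of the pyridone has a bond order of 1.38 for O4-C6.

Now the bond to H1. The calculation returns an N1-H1 separation of 1.05 Å at the reactant end of the path and N1-H1 measuring 1.13 Å in the transition structure. The guess of 1.09 Å for N1-H1 was 0.04 Å too short.

Then the bond to H7 on the pyridone nitrogen. The optimised structures have N7-H7 of length 1.05 Å at the path's start and N7-H7 measuring 1.34 Å at the saddle. The forecast of 1.25 Å for N7-H7 lay 0.09 Å too short. The potential was built to copy ωB97M-V/def2-TZVPD. To match DFT on similar steps, the energy of the saddle point was lowered by three tenths of a kcal/mol.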